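`[H]/N=[C:2](\[O:6]C)[C:5](C)(C)[C:7]#N`

The forecaster pictured an oxygen on the move, from C2 onto the nitrile carbon C7, with the whole molecule coming apart behind it. Before that picture can be weighed, what has to be known is what the drawing itself fixes. In `[H]/N=[C:2](\[O:6]C)[C:5](C)(C)[C:7]#N`, C2 carries the imine nitrogen with its hydrogen, the methoxy oxygen O6 and C5. C5 carries two methyl groups and the cyano group, whose carbon is C7. The products are `C[C:5](C)=[C:2]=N` and `C[O:6][C:7]#N`. To get there, O6-C7 forms, C5-C7 and C2-O6 break, and C5-C2 rises to a double bond. The reacting atoms C2, O6, C7 and C5 form a ring of four atoms at the transition state.

What might such a shift cost? The forecaster judged a four-membered shift coupled to a fragmentation to be electronically disfavoured and therefore costly. The forecaster reasoned that two stable unsaturated pieces would supply the driving force. It argued that the oxygen would still have to add to the linear nitrile during the rupture at C2. The forecaster concluded that the climb would stay costly in spite of the driving force.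

What should the transition state look like? The forecaster reasoned that C2-O6 would begin short and partly double, and that it would be stretched at the transition state without being broken through. The forecaster thought C5-C7 the weaker bond. It expected that bond to carry the fragmentation and to be the more advanced of the two breaking bonds. With both breaking bonds partly gone and the new bond partly made, the transition state should sit near the middle of the path.

Each of these claims can be tested in turn. How far does C5-C7 stretch? The calculation begins with a C5-C7 distance of 1.48 Å at the reactant end of the path and arrives at a C5-C7 distance of 1.58 Å at the transition state. The forecast of 2.15 Å for C5-C7 is 0.57 Å longer than the calculated value.

And the bond that ties the oxygen to C2? The optimised structures have a C2-O6 distance of 1.35 Å at the reactant end of the path and a C2-O6 distance of 2.01 Å at the transition state. The forecast of 1.95 Å for C2-O6 is 0.06 Å shorter than the calculated value and counts as a hit.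

What of the new bond? Here the calculation has an O6-C7 distance of 1.53 Å and an O6-C7 distance of 1.29 Å at the product end of the path.

Three distances on three different bonds still leave a question open: what common measure serves for all of them? Bond orders come in here, and the charges are IAO charges and the bond orders are of Wiberg's kind, in the IAO basis. The calculation assigns O6-C7 with a bond order of 0.68 at the transition state, C5-C7 with a bond order of 0.80 and C2-O6 with a bond order of 0.30. Alongside stands C5-C2 with a bond order of 1.08. The bond order of C5-C7 at the transition state, 0.80, is larger than that of C2-O6, 0.30.

How much of each change has been made by then? O6-C7 has made 58% of its change in bond order at the transition state, while C2-O6 has made 71% of its change in bond order. C5-C7 has made 21% of its change in bond order. O6-C7 is further along than C5-C7 at the transition state, and at the transition state, C2-O6 is further along than C5-C7. The forecast that C5-C7 would be the more advanced of the two breaking bonds does not hold. The three forming and breaking bonds have made 50% of their change in bond order on average at the transition state. The blind forecast that the transition state would be central holds: the transition state is central. The path runs in one stage.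

Where does the charge sit on the two atoms that gain a new partner? The path opens with O6 with a charge of -0.33 e at the reactant end of the path and C7 with a charge of 0.13 e. The transition state has O6 with a charge of -0.39 e at the transition state and C7 with a charge of 0.19 e.

One question remains, and it needs a convention before it can be answered: how much energy does all this take? The level is B3LYP-D3(BJ)/def2-SVP in the gas phase and the energies are given in electronic energy, unless something else is named; a barrier is counted from the minimum at the reactant end of the path. The step as a whole carries a reaction energy in electronic energy between the minima at the two ends of the path at B3LYP-D3(BJ)/def2-SVP in the gas phase that comes to 43.5 kcal/mol. That is uphill, so the forecast that the two pieces would supply a driving force does not hold in electronic energy at this level. And the height of the climb itself? The calculation gives a barrier in electronic energy above the minimum at the reactant end of the path at B3LYP-D3(BJ)/def2-SVP in the gas phase that comes to 79.1 kcal/mol. The blind forecast of 54.0 kcal/mol for the barrier in electronic energy above the minimum at the reactant end of the path at B3LYP-D3(BJ)/def2-SVP in the gas phase lies 25.1 kcal/mol under the calculated value.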